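Which has come further by the top of the climb, the carbon-oxygen bond being lost or the carbon-sulfur bond being made?

Here is the step as drawn: `C[C:9](C)=[CH:1][CH2:2][O:8][S@:3](=O)c1cccc(Cl)c1>>C[C:9](C)([CH:1]=[CH2:2])[S:3](=O)(c1cccc(Cl)c1)=[O:8]`. The step drawn here, read from left to right, is a [2,3] rearrangement of an allyl sulfinate to an allyl sulfone.

Draw it out as you would in a notebook. C2 is a methylene carbon tied to O8, and O8 is tied to S3. S3 also bears a second oxygen and a benzene ring with a chlorine on it. C1 is the alkene carbon next to C2, and C9, the other alkene carbon, carries two methyl groups. At the two ends of this chain, C9-S3 forms and C2-O8 breaks. The atoms in between have to adjust as well: C9-C1 drops to a single bond, C1-C2 rises to a double bond, and O8-S3 rises to a double bond. Does the new bond to sulfur get going while the old bond to oxygen is still strong, or does the oxygen let go of C2 while C9 is still waiting? And what happens to the charge on the oxygen as it leaves carbon?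

At the transition state the reacting atoms form a ring of five atoms: C9, C1, C2, O8 and S3. The optimised structure has 2.64 Å for C9-S3 and 2.12 Å for C2-O8 at the transition state. For scale, the path opens with a C2-O8 distance of 1.45 Å at the reactant end of the path and closes with a C9-S3 distance of 1.89 Å at the product end of the path.

How far has each bond come? Here, by bond order is meant the Wiberg bond order in the IAO basis, by charge the IAO charge, at B3LYP-D3(BJ)/def2-SVP. C2-O8 has made 65% of its change in bond order at the transition state, and C9-S3 has made 23% of its change in bond order. As for the sequence, along the path C2-O8 changes before C9-S3. On average the two forming and breaking bonds stand at 44% of their change in bond order at the transition state, and the transition state is central. Along the path the bonds change in one stage.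

What about the atoms between the two ends? The saddle point shows a C9-C1 bond order of 1.43 at the transition state and a C1-C2 bond order of 1.47. On the sulfur side there is an O8-S3 bond order of 1.01.

Now the charge. The calculation starts with -0.57 e on O8 at the reactant end of the path and arrives at -0.76 e on O8 at the transition state. Its neighbour has 1.24 e on S3 at the reactant end of the path, set beside 1.40 e on S3 at the transition state.

How high is the climb to this point? For the energies, the setting, unless another is named: electronic energy, PBE0-D3(BJ)/def2-TZVP//B3LYP-D3(BJ)/def2-SVP, the gas phase, with a barrier measured from the minimum at the reactant end of the path. The calculation gives a 27.7 kcal/mol barrier above the minimum at the reactant end of the path, in electronic energy at PBE0-D3(BJ)/def2-TZVP//B3LYP-D3(BJ)/def2-SVP in the gas phase.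

Where does the step end? The sulfone closes the path with a -11.6 kcal/mol reaction energy between the minima at the two ends of the path, in electronic energy at PBE0-D3(BJ)/def2-TZVP//B3LYP-D3(BJ)/def2-SVP in the gas phase.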